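The forecaster's first thought on seeing `c1c2ccccc2n(-c2c(=O)n3c([n:6]c2)oc(n3)-c2ccccc2)c1.C[CH2:5][Br:9]>>n1(-c2c(=O)n3c([n+:6]([CH2:5]C)c2)oc(n3)-c2ccccc2)ccc2ccccc21.[Br-:9]` was of charge. Two neutral molecules stand on the left of the arrow, and a cation and a bromide ion stand on the right. As drawn, the step is an SN2 attack on an alkyl halide by a pyridine-type nitrogen. N6-C5 forms and C5-Br9 breaks.

How costly should this step be? The forecaster reasoned that nothing would stabilise the separating charges. That should raise the barrier.

How good a nucleophile should N6 be? The forecaster judged N6 a poor one. It reasoned that N6 would sit as an imine-type nitrogen in an electron-poor fused ring. It thought the ring carbonyl would withdraw further electron density. It expected the indolyl and phenyl groups to spread positive charge a little. The bromide could stay near the cation, but the forecaster judged that neither effect would compensate fully. It expected the ethyl group to add some cost compared with a methyl group. The forecaster concluded that a weak nitrogen and a primary ethyl centre would both add to the barrier.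

And the look of the transition state? The forecaster pictured a late transition state with C5-Br9 substantially stretched. It reasoned that a weak nucleophile would have to approach closely before it could drive out the bromide, so N6-C5 should be only moderately longer than the final bond.

What, then, does the calculation give for the barrier? The coordinates and energies were produced by OrbMol v2, a neural network potential. The scale is gas-phase electronic energy, from the complex of the two partners, if nothing else is said. The step comes out with a barrier that comes to 39.7 kcal/mol. The blind forecast of 36.0 kcal/mol for the barrier was 3.7 kcal/mol too low. The barrier comes from a single initial conformer.

How do the three reacting atoms line up at the saddle point? The computed structure shows N6-C5-Br9 at 158° at the saddle point.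

What happens to the bond to bromine? The reactant has C5-Br9 at 1.96 Å in the path's first minimum. The saddle point shows C5-Br9 at 2.63 Å at the transition state. The forecast of 2.60 Å for C5-Br9 turned out 0.03 Å too short.

How much bonding is present at the saddle point, and where does the charge go? Charges and Wiberg bond orders were computed with GFN2-xTB. The computed structure carries a C5-Br9 bond order of 0.48 in the transition state beside an N6-C5 bond order of 0.36. Between the two partners, the substrate has given up charge at the transition state, and the bromoethane has taken up charge at the transition state.

One length remains, that of the new bond. The product has N6-C5 measuring 1.48 Å at the product end of the path. The saddle point has N6-C5 at 1.93 Å in the transition state. The forecast of 2.00 Å for N6-C5 turned out 0.07 Å too long. The potential approximates ωB97M-V/def2-TZVPD.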